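`CO/[CH:7]=[CH:5]\[CH:3]=[CH2:8].c1coc([CH:2]=[O:1])n1`

Six atoms make up the ring in which the bonds change: C7, C5, C3 and C8 of the diene `CO/[CH:7]=[CH:5]\[CH:3]=[CH2:8]`, and C2 and O1 of the aldehyde `c1coc([CH:2]=[O:1])n1`. The diene carries a methoxy group on C7, and C8 is its methylene end; C2 is the carbonyl carbon, bearing the oxazole ring, and O1 is the carbonyl oxygen. One way through is drawn as `CO/[CH:7]=[CH:5]\[CH:3]=[CH2:8].c1coc([CH:2]=[O:1])n1>>CO[C@H:7]1[CH:5]=[CH:3][CH2:8][O:1][C@@H:2]1c1ncco1`. In this ortho pairing, C7-C2 and C8-O1 form. In the meta pairing the ends trade partners: C8-C2 and C7-O1 form. On each of the four paths, C5-C3 rises to a double bond, while C7-C5, C3-C8 and C2-O1 each drop to a single bond.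

Each pairing goes by two names, endo and exo. The endo ortho path ends in `CO[C@H:7]1[CH:5]=[CH:3][CH2:8][O:1][C@@H:2]1c1ncco1`, the endo meta path in `CO[C@H:7]1[CH:5]=[CH:3][CH2:8][C@H:2](c2ncco2)[O:1]1`, the exo ortho path in `CO[C@@H:7]1[CH:5]=[CH:3][CH2:8][O:1][C@@H:2]1c1ncco1` and the exo meta path in `CO[C@@H:7]1[CH:5]=[CH:3][CH2:8][C@H:2](c2ncco2)[O:1]1`. Within a pairing, the two drawn products differ in the configuration at C7 alone. Each drawn product holds a ring of six atoms, with O1 as its one oxygen. In the meta products C7 bears the methoxy group and O1, and C2 stands in the ring beside C8; in the ortho products O1 is bonded to C8, and C2 to C7. How high is the barrier of each path? Does the pairing change it, or the name? And what sets the four transition states apart?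

Charges are IAO charges and bond orders are Wiberg bond orders in the IAO basis, at B3LYP-D3(BJ)/def2-SVP. Take the ortho pairing, with C7-C2 and C8-O1 forming. The two forming bonds have made 46% of their change in bond order on average at the transition state of the endo ortho path, and the two forming bonds have made 46% of their change in bond order on average at the transition state of the exo ortho path. The calculation assigns these two structures a synchronicity of 0.97 at the transition state of the endo ortho path and a synchronicity of 0.90 at the transition state of the exo ortho path. As for position along the path, the transition state of the endo ortho path is central, and the transition state of the exo ortho path is central. Now the meta pairing, with C8-C2 and C7-O1 forming. The two forming bonds have made 41% of their change in bond order on average at the transition state of the endo meta path, and the two forming bonds have made 40% of their change in bond order on average at the transition state of the exo meta path. These two optimised structures have a synchronicity of 0.85 at the transition state of the endo meta path and a synchronicity of 0.82 at the transition state of the exo meta path. Along the path, the transition state of the endo meta path is central, whereas the transition state of the exo meta path is early.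

For the energies that come next, the setting, unless another is named: electronic energy, ωB97M-V/def2-TZVP//B3LYP-D3(BJ)/def2-SVP, the gas phase, with a barrier measured from the separated molecules. Across the four paths, in rising order of the barrier in electronic energy above the separated molecules at ωB97M-V/def2-TZVP//B3LYP-D3(BJ)/def2-SVP in the gas phase: the endo meta path, 17.8 kcal/mol, and the exo meta path, 18.1 kcal/mol, about the same; the endo ortho path, 26.0 kcal/mol; the exo ortho path, 28.9 kcal/mol. Within the meta pairing, the barrier in electronic energy above the separated molecules at ωB97M-V/def2-TZVP//B3LYP-D3(BJ)/def2-SVP in the gas phase of the endo meta path and that of the exo meta path lie 0.3 kcal/mol apart, which counts as about the same. The endo meta path and the exo meta path lie too close to name a winner. Within the endo name, the barrier in electronic energy above the separated molecules at ωB97M-V/def2-TZVP//B3LYP-D3(BJ)/def2-SVP in the gas phase of the endo meta path lies 8.2 kcal/mol below that of the endo ortho path. Over all four paths the calculation finds a range of 11.1 kcal/mol between the lowest and the highest value of the barrier in electronic energy above the separated molecules at ωB97M-V/def2-TZVP//B3LYP-D3(BJ)/def2-SVP in the gas phase in the series.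

Charge at the transition states is the next question, beginning with the diene ends. The endo ortho structure shows C7 with a charge of 0.06 e at the transition state of the endo ortho path and C8 with a charge of -0.12 e. The endo meta structure shows C8 with a charge of -0.30 e at the transition state of the endo meta path and C7 with a charge of 0.21 e. The exo ortho structure shows C7 with a charge of 0.06 e at the transition state of the exo ortho path and C8 with a charge of -0.11 e. The exo meta structure shows C8 with a charge of -0.31 e at the transition state of the exo meta path and C7 with a charge of 0.22 e. For the carbonyl carbon, in rising order of the charge on C2 at the transition state: the exo ortho path, 0.09 e, and the endo ortho path, 0.10 e, about the same; the endo meta path, 0.13 e, and the exo meta path, 0.13 e, about the same. Does the charge on C2 go along with the barrier here? Among the four paths, in every pair that differs in both, the lower barrier in electronic energy above the separated molecules at ωB97M-V/def2-TZVP//B3LYP-D3(BJ)/def2-SVP in the gas phase goes with the more positive charge on C2 at the transition state; in one further pair the barrier differs though that charge does not. For the carbonyl oxygen, in rising order of the charge on O1 at the transition state: the endo meta path, -0.48 e, and the exo meta path, -0.47 e, about the same; the endo ortho path, -0.42 e, and the exo ortho path, -0.40 e, about the same. Does the charge on O1 go along with the barrier here? Among the four paths, in every pair that differs in both, the lower barrier in electronic energy above the separated molecules at ωB97M-V/def2-TZVP//B3LYP-D3(BJ)/def2-SVP in the gas phase goes with the more negative charge on O1 at the transition state; in one further pair the barrier differs though that charge does not. For the products, in rising order of the reaction energy in electronic energy between the separate, relaxed molecules of the two sides at ωB97M-V/def2-TZVP//B3LYP-D3(BJ)/def2-SVP in the gas phase: the endo meta path, -34.3 kcal/mol, and the exo meta path, -33.8 kcal/mol, about the same; the endo ortho path, -24.8 kcal/mol; the exo ortho path, -22.8 kcal/mol. Does the reaction energy go along with the barrier here? Among the four paths, in every pair that differs in both, the lower barrier in electronic energy above the separated molecules at ωB97M-V/def2-TZVP//B3LYP-D3(BJ)/def2-SVP in the gas phase goes with the lower reaction energy between the separate, relaxed molecules of the two sides.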